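The phenyl member: `C[C@@H:8](c1ccccc1)/[CH:5]=[CH:6]\[CH:2]=[CH2:1]>>C/[C:8](c1ccccc1)=[CH:5]\[CH:6]=[CH:2]/[CH3:1]`. The fluoro member: `C[C@H:8](F)/[CH:5]=[CH:6]\[CH:2]=[CH2:1]>>C/[C:8](F)=[CH:5]\[CH:6]=[CH:2]/[CH3:1]`.

One class holds both reactions shown: taken from left to right as drawn, either one is a [1,5]-sigmatropic hydrogen shift.

Both reactions share one frame: a chain of five labelled carbons, C8, C5, C6, C2 and C1, with a methyl group on C8. On the left-hand side of the phenyl member and of the fluoro member, C8 is a saturated carbon carrying H8, and C1 is a methylene end. On the right-hand side, C8 carries no hydrogen, and C1 is a methyl end holding the former H8. The bond changes are the same in both members. H8-C1 forms and H8-C8 breaks. C8-C5 rises to a double bond, and so does C6-C2. C5-C6 drops to a single bond, and so does C2-C1. One group separates the two members: the phenyl member has a phenyl ring on C8, and the fluoro member has a fluorine atom there. On both sides of each reaction, that group is bonded directly to C8, an atom whose bonds change. On the left-hand side it shares C8 with H8; on the right-hand side C8 is one end of the new C8-C5 double bond.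

Right-hand side less left-hand side, taken between the reactant and the product, each at its lowest located minimum: that is either member's reaction energy; structures are not part of the comparison: reactants and products are those optimised at B3LYP-D3(BJ)/def2-SVP for both levels; two reaction energies within 1.0 kcal/mol of each other are too close to call; otherwise the more negative one is named as the lower; what is compared throughout is the electronic reaction energy in the gas phase.

At B3LYP/def2-SVP, -8.1 kcal/mol is computed as the reaction energy of the phenyl member, -6.3 kcal/mol as that of the fluoro member; the two differ by 1.8 kcal/mol, with the phenyl member the lower.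

Taken at B3LYP-D3(BJ)/def2-SVP, the reaction energy is -7.4 kcal/mol in the phenyl member's case and -6.2 kcal/mol in the fluoro member's: a difference of 1.2 kcal/mol, and the phenyl member lies lower.

Subtracting the phenyl member's reaction energy from the fluoro member's gives the energy of a formal exchange: the fluoro member's reaction forwards, the phenyl member's backwards.

Putting B3LYP-D3(BJ)/def2-SVP in place of B3LYP/def2-SVP shifts the phenyl member's reaction energy by +0.7 kcal/mol and the fluoro member's by +0.1 kcal/mol; the difference between the two changes by 0.6 kcal/mol, from +1.8 kcal/mol to +1.2 kcal/mol.

In this class, where 146 pairs of 105 reactions are counted, one reaction energy shifts by 0.6 kcal/mol and a pair's difference by 0.4 kcal/mol (median sizes); in eight pairs out of ten the difference changes by 0.8 kcal/mol at most; a lower member is named at B3LYP/def2-SVP in 77 pairs; at B3LYP-D3(BJ)/def2-SVP that member stays lower in 68, gives way in none, and the call is too close in 9; that count includes this pair.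

For one more pair from the class, the difference at B3LYP-D3(BJ)/def2-SVP can be put equal to the one at B3LYP/def2-SVP, a rule that is off by 0.8 kcal/mol or less eight times out of ten; in 68 of the 77 ranked pairs the lower member stays the same; the 0.4 kcal/mol of a difference compares with 0.6 kcal/mol for a reaction energy on its own: larger, though not double; whether either level is right in itself, these counts do not say.

This pair: a change of 0.6 kcal/mol in the difference, within the 0.8 kcal/mol that covers eight pairs in ten; at B3LYP/def2-SVP as at B3LYP-D3(BJ)/def2-SVP, the lower reaction energy belongs to the phenyl member.

How often such an estimate holds was counted on some computed cases of the class; for further cases it may hold less often.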